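Bonds to make and break in `C[N:6](N)/[N:7]=[C:8](/N)[C:4](=O)O>>C[N:6](N)[C:4](=O)O.N[C:8]#[N:7]`: N6-C4 forms, C4-C8 breaks and N6-N7 breaks, all in the same step. That makes one new bond and two lost ones. C8-N7 is drawn double in the reactant and triple in the product.

Reading the reactant `C[N:6](N)/[N:7]=[C:8](/N)[C:4](=O)O` atom by atom: N6 carries a methyl group and an amino group and is bonded to N7. N7 is double-bonded to C8. C8 carries an amino group and C4, and C4 is the carbon of the carboxylic acid group. So the open chain runs N6, N7, C8, C4, and C4 has to leave C8 and end up on N6. The product `C[N:6](N)[C:4](=O)O` has the methyl group, the amino group and the acid group together on N6. The second product `[N:7]#[C:8]N` holds C8, N7 and the amino group of C8.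

At the saddle point the reacting atoms form a ring of four atoms. That saddle point and the minima on both sides were optimised at B3LYP-D3(BJ)/def2-SVP in the gas phase, and each other level here is a single point on those geometries.

What does going from the geometry's own level to M06-2X/def2-TZVP do to the barrier? What does going to ωB97M-V/def2-TZVP do? And what are the barriers and reaction energies themselves, level by level?

Convention for these notes: unless something else is named, an energy here is an electronic energy at B3LYP-D3(BJ)/def2-SVP in the gas phase, and a barrier is counted from the minimum at the reactant end of the path.

Shifts come ahead of barriers, in the order of the two names. For the first of the two single points, in electronic energy in the gas phase, the change from B3LYP-D3(BJ)/def2-SVP to M06-2X/def2-TZVP//B3LYP-D3(BJ)/def2-SVP raises the barrier, counted from the minimum at the reactant end of the path, by 6.7 kcal/mol. For the second, in electronic energy in the gas phase, the change from B3LYP-D3(BJ)/def2-SVP to ωB97M-V/def2-TZVP//B3LYP-D3(BJ)/def2-SVP raises the barrier, counted from the minimum at the reactant end of the path, by 6.6 kcal/mol.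

On to the barriers themselves, starting from the geometry's own level. Keeping the structures of the saddle point and of the minima on both sides as B3LYP-D3(BJ)/def2-SVP gave them, the barrier in electronic energy above the minimum at the reactant end of the path in the gas phase is 54.5 kcal/mol at B3LYP-D3(BJ)/def2-SVP, 61.3 kcal/mol at M06-2X/def2-TZVP and 61.2 kcal/mol at ωB97M-V/def2-TZVP.

Reaction energies get their own paragraph, in the same order of levels. The step comes out with a reaction energy of -25.1 kcal/mol in electronic energy between the minima at the two ends of the path at B3LYP-D3(BJ)/def2-SVP in the gas phase. Next comes a reaction energy of -27.7 kcal/mol in electronic energy between the minima at the two ends of the path at M06-2X/def2-TZVP//B3LYP-D3(BJ)/def2-SVP in the gas phase. The last entry in my notes is a reaction energy of -24.6 kcal/mol in electronic energy between the minima at the two ends of the path at ωB97M-V/def2-TZVP//B3LYP-D3(BJ)/def2-SVP in the gas phase.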